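What does this five-membered ring do in the step below, and how high is its barrier?

Let us begin with the drawing: `COC(=O)O[C:8]1=[CH:9][CH:5]=[CH:4][C@:1]1(C)[C:3](=O)OC>>COC(=O)O[C@@:8]1([C:3](=O)OC)[CH:9]=[CH:5][CH:4]=[C:1]1C`. On the left, the ring runs from C8 through C9, C5, C4 and C1 back to C8, five carbons in all. C1 is the one saturated ring carbon, and it carries two groups: a methyl group and an ester group, attached through its carbonyl carbon C3. Its ring neighbour C8 carries a methyl carbonate group, attached through oxygen. C9, C5 and C4 each carry one hydrogen. The two ring double bonds are C8-C9 and C5-C4, with the single bond C9-C5 between them, so the ring is a cyclopentadiene.

Now read the right-hand side. The methyl group still stands on C1, the carbonate still stands on C8, and the ester group stands on C8 beside it. So C8 is now the saturated ring carbon, and C1, with its methyl group alone, belongs to a double bond. C1 and C8 are directly bonded, so the ester group has travelled to the adjacent ring atom, and every other substituent keeps its ring atom.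

One bond forms and one breaks: C3-C8 is the new bond, and C3-C1 is lost. The double bonds change places as well: C8-C9 drops to a single bond, C5-C4 drops to a single bond, C9-C5 rises to a double bond and C1-C4 rises to a double bond. All six changes belong to one step, with one saddle point between the two minima. The ring stays five-membered on both sides and still holds two double bonds. What remains is the height of the pass that the ester group has to cross.

No structure was relaxed in a solvent: each number there rests on single points at the gas-phase geometries and is set against the gas phase; energies are electronic, at B3LYP-D3(BJ)/def2-SVP, the barrier counted from the minimum at the reactant end of the path; 0.5 kcal/mol or less counts as about the same. For this shift of the ester group, the calculation gives a barrier of 29.6 kcal/mol in the gas phase. In the conductor-like model acetonitrile raises the barrier by 0.4 kcal/mol and toluene raises it by 0.2 kcal/mol: both count as about the same as in the gas phase. In SMD acetonitrile raises the barrier by 0.4 kcal/mol and toluene raises it by 0.2 kcal/mol: both count as about the same as in the gas phase. For each solvent the two continuum models, the conductor-like one and SMD, give barriers within 0.5 kcal/mol of each other. Charges are IAO charges. The labelled atoms, as drawn, are the ring carbons C1, C4, C5, C8 and C9 and the ester carbon C3: C3-C8 forms, C3-C1 breaks, C1-C4 and C9-C5 rise to double bonds, and C8-C9 and C5-C4 drop to single bonds. Signs aside, the labelled atoms bear about as much charge at the transition state as at the reactant end of the path. In every 100 steps computed alike whose labelled atoms bear about as much charge, signs aside, at the transition state, acetonitrile in the conductor-like model lowers the barrier in 46, raises it in 18 and leaves it about the same in 36: this step belongs to the 36 with about the same barrier; in SMD acetonitrile leaves this step's barrier about the same.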